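Picture the forecaster's first thought on seeing the two molecules: the forecaster pictured a ring closure in which both new carbon-carbon bonds are made in a single event. You can read the frame of that off the drawings yourself. The reaction is `Br[C:4]([CH:8]=[CH2:7])=[CH2:3].C[N:5](C)/[CH:10]=[CH:2]/C=O>>C[N:5](C)[C@H:10]1[CH2:3][C:4](Br)=[CH:8][CH2:7][C@@H:2]1C=O`. To fix the names, partner A is `[CH2:7]=[CH:8][C:4](=[CH2:3])Br`, which bears C3, C4, C7 and C8, and partner B is `C[N:5](C)/[CH:10]=[CH:2]/C=O`, which bears C2, N5 and C10. C7-C2 forms and C3-C10 forms, and the product as drawn is a six-membered carbon ring that carries the bromine, the dimethylamino group and the aldehyde group.

How did the forecaster get from there to a barrier? The forecaster reasoned that the dimethylamino group on C10 pushes electron density toward the aldehyde group next to C2. It reasoned that this push should blunt the appetite of that alkene for electrons. The forecaster thought the bromine on C4 would dampen the readiness of the four-carbon unit to give electrons. The forecaster concluded that the two molecules would be poorly matched, and it expected a barrier above that of an unsubstituted pair of the same type.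

What about the two new bonds? The forecaster argued that C10 should be the electron-seeking end of its alkene, and that C2 should be the electron-bearing end. It thought C3 would be the end of the four-carbon unit readier to attack. The forecaster inferred that C3-C10 should be the tighter contact at the saddle point, and that C7-C2 should still be the wider one. It expected the difference between them to stay moderate. To the forecaster, the transition state should lie midway between the two sides.

Now to the calculation, geometry before energy. The optimised saddle point is exo, with the aldehyde carbonyl group s-cis to the C2-C10 double bond; six of the labelled atoms make up its ring, and it has a single imaginary frequency of 499i cm-1. Where does the carbon next to the aldehyde group stand? The structure shows C7-C2 at 2.12 Å at the transition state. For this distance, the forecast of 2.52 Å for C7-C2 is 0.40 Å longer than the calculated value. Turn to the carbon that bears the nitrogen, and you find C3-C10 at 2.23 Å. The forecast of 2.08 Å for C3-C10 is 0.15 Å shorter than the calculated value and counts as a hit. But the guess that C3-C10 would be the tighter contact does not hold: C7-C2 is the shorter.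

Which direction does charge flow between the two molecules? You need one convention to ask that: bond orders are Wiberg bond orders in the IAO basis and charges are IAO charges, at B3LYP-D3(BJ)/def2-SVP. By that count partner B has given up 0.10 e of charge at the transition state. The frontier orbitals can be set beside this, where the gap from the HOMO of partner A to the LUMO of partner B at B3LYP-D3(BJ)/def2-SVP, 6.0 eV, is larger than the gap from the HOMO of partner B to the LUMO of partner A at B3LYP-D3(BJ)/def2-SVP, 4.5 eV.

How high is the climb? A word on bookkeeping comes with it: barriers are counted from the separated molecules; unless something else is named they are given in electronic energy, in the gas phase, at ωB97M-V/def2-TZVP//B3LYP-D3(BJ)/def2-SVP. At the level of the geometry itself, the 26.4 kcal/mol of electronic energy to distort partner A, the 15.9 kcal/mol of electronic energy to distort partner B and the electronic interaction energy of -25.7 kcal/mol between them add up to the barrier of 16.6 kcal/mol in electronic energy above the separated molecules at B3LYP-D3(BJ)/def2-SVP in the gas phase. The refined energy comes out as a 23.0 kcal/mol barrier in electronic energy above the separated molecules at ωB97M-V/def2-TZVP//B3LYP-D3(BJ)/def2-SVP in the gas phase. On that height, the blind forecast of 27.0 kcal/mol for the barrier in electronic energy above the separated molecules at ωB97M-V/def2-TZVP//B3LYP-D3(BJ)/def2-SVP in the gas phase lies 4.0 kcal/mol over the calculated value.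

One question is left: how far along has the ring closure come at the saddle point? In bond-order terms, on average the two forming bonds stand at 42% of their change in bond order at the transition state. As for where that puts the saddle point on the path, the blind forecast that the transition state would be central holds: the saddle point is central.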